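Take the bonds that have to be made and broken in `C1[C@@H]2[C@H]1[O:1][CH2:4][O:9]2>>C1[C@@H]2[C@H]1[O+:1]=[C-:4][O:9]2.[H][H]`: H4a-H4b has to be made, C4-H4a and C4-H4b have to be broken. This step is classed by the bonds that change in it: a hydrogen-hydrogen bond forms, two carbon-hydrogen bonds break and a carbon-oxygen single bond becomes a double bond; the other members are steps that start from one molecule, taken from two public data sets and computed anew, that share this pattern. The sorting looks at the changing bonds and at which of them share an atom, at nothing beyond in the molecule; the members hold up to 8 non-hydrogen atoms.

What are you looking at in the reactant? You have one molecule with two rings that share a carbon-carbon bond: a three-membered ring of carbons, and a five-membered ring that runs through O1, C4, O9 and the two shared carbons. Each shared carbon carries one hydrogen and one ring oxygen, O1 on one of them and O9 on the other. The third carbon of the small ring is a methylene group that bears no label. And what sits at C4? This is a methylene carbon as well, with H4a and H4b as its hydrogens and O1 and O9 as its other two neighbours, so it is the one atom in the molecule bonded to two oxygens. Both hydrogens that leave come from this single carbon. Where do they end up? H4a and H4b depart as a free hydrogen molecule. In the other product C4 bears no hydrogen, O1-C4 rises to a double bond, and the drawing puts a formal positive charge on O1 and a formal negative charge on C4.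

In this class one molecule passes through the saddle point; its barriers here are measured from the minimum at the reactant end of the path, at B3LYP-D3(BJ)/def2-SVP, gas phase, on that level's own geometries and harmonic frequencies. At absolute zero the vibrations still hold energy, the zero-point energy; its change up to the saddle point corrects the electronic barrier. In electronic energy the barrier is 79.8 kcal/mol, with zero-point energy 73.7 kcal/mol: this step's correction comes to -6.1 kcal/mol. In the 64 steps counted for this class the median correction is -6.6 kcal/mol, four in five from -7.0 kcal/mol to -6.3 kcal/mol; this step's correction lies over that range. The rule to carry over: electronic barrier less 6.6 kcal/mol gives the barrier with zero-point energy, within 0.4 kcal/mol for at least four in five counted steps. What the median correction gives here, 73.2 kcal/mol, misses the computed 73.7 kcal/mol by 0.5 kcal/mol: outside the margin.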